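Take this step with me: `CO[c:6]1[cH:3][cH:5]o[cH:7]1.CC/[CH:2]=[N:1]/C>>CC[C@@H:2]1[C@@H:7]2O[C@@H:5]([CH:3]=[C:6]2OC)[N:1]1C`. Two bonds have to be made, C7-C2 and C5-N1, and none is drawn as breaking outright. Where do they sit? C7 and C5 are the two ring carbons next to the oxygen of the five-membered ring, while C2 and N1 are the two ends of the carbon-nitrogen double bond. Now look at what else has to change. C2-N1 drops to a single bond, C7-C6 drops to a single bond and C3-C5 drops to a single bond, while C6-C3 rises to a double bond. The methoxy group stays on C6. At the transition state the reacting atoms form a ring of six atoms, and its shape is exo.

The step drawn here, read from left to right, is a hetero-Diels-Alder reaction of a diene with a heterodienophile.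

So here are your questions. How high is the climb to that saddle point? From where do you count it? And how far does the number move when you change the method or the surroundings?

Let us fix the convention for our first number: here the level is ωB97M-V/def2-TZVP//B3LYP-D3(BJ)/def2-SVP in the gas phase, energies are told in electronic energy and a barrier is measured from the separated molecules, save where something else is named. For this pair of molecules the calculation gives a barrier that comes to 25.4 kcal/mol in electronic energy above the separated molecules at ωB97M-V/def2-TZVP//B3LYP-D3(BJ)/def2-SVP in the gas phase.

From where else can you count? The two partners also form a complex, and that minimum is a zero of its own. Count from it and you arrive at a barrier that comes to 27.5 kcal/mol in electronic energy above the complex of the two partners at ωB97M-V/def2-TZVP//B3LYP-D3(BJ)/def2-SVP in the gas phase. How far apart do the two zeros lie at the level used for the geometries? Counted from the complex of the two partners the barrier in electronic energy at B3LYP-D3(BJ)/def2-SVP in the gas phase is 3.5 kcal/mol higher than counted from the separated molecules. One caution: in a basis of this size each partner borrows the other's basis functions once the two are close, which lowers the complex and the transition state by a few kcal/mol against the separated molecules (basis-set superposition).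

Now leave the structures alone and turn to the method. What happens to the number when only the level of theory changes? With the saddle point and the minima on both sides kept as optimised at B3LYP-D3(BJ)/def2-SVP, the barrier in electronic energy above the separated molecules in the gas phase comes to 22.8 kcal/mol at B3LYP-D3(BJ)/def2-SVP, 31.0 kcal/mol at B3LYP/6-31G(d), 26.8 kcal/mol at B3LYP-D3(BJ)/def2-TZVP, 19.2 kcal/mol at PBE0-D3(BJ)/def2-SVP and 25.4 kcal/mol at ωB97M-V/def2-TZVP.

You can hold each of these against the level of the geometry, one comparison at a time. Begin with the first of them: set against B3LYP-D3(BJ)/def2-SVP, B3LYP/6-31G(d)//B3LYP-D3(BJ)/def2-SVP raises the barrier, counted from the separated molecules, by 8.2 kcal/mol; both barriers are in electronic energy in the gas phase. Keep the same reference and take another basis set: set against B3LYP-D3(BJ)/def2-SVP, B3LYP-D3(BJ)/def2-TZVP//B3LYP-D3(BJ)/def2-SVP raises the barrier, counted from the separated molecules, by 4.0 kcal/mol; both barriers are in electronic energy in the gas phase. Keep it once more and take another functional: set against B3LYP-D3(BJ)/def2-SVP, PBE0-D3(BJ)/def2-SVP//B3LYP-D3(BJ)/def2-SVP lowers the barrier, counted from the separated molecules, by 3.6 kcal/mol; both barriers are in electronic energy in the gas phase.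

What about the surroundings? There are two continuum models here for each of two solvents. The barrier, counted from the separated molecules, moves by 0.6 kcal/mol on the way from the gas phase into a conductor-like polarizable continuum model of acetonitrile, at B3LYP-D3(BJ)/def2-SVP, in electronic energy: the two values count as about the same, and the barrier, counted from the separated molecules, moves by 0.3 kcal/mol on the way from the gas phase into the SMD (solvation model based on density) continuum model of acetonitrile, at B3LYP-D3(BJ)/def2-SVP, in electronic energy: the two values count as about the same. Turning to the other solvent, the barrier, counted from the separated molecules, moves by 0.3 kcal/mol on the way from the gas phase into a conductor-like polarizable continuum model of toluene, at B3LYP-D3(BJ)/def2-SVP, in electronic energy: the two values count as about the same, and the barrier, counted from the separated molecules, moves by 0.4 kcal/mol on the way from the gas phase into the SMD (solvation model based on density) continuum model of toluene, at B3LYP-D3(BJ)/def2-SVP, in electronic energy: the two values count as about the same.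

Where does the step lead, once the saddle point is crossed? The step shows a -6.1 kcal/mol reaction energy in electronic energy between the minima at the two ends of the path at ωB97M-V/def2-TZVP//B3LYP-D3(BJ)/def2-SVP in the gas phase. You also get a -0.8 kcal/mol reaction energy in electronic energy between the minima at the two ends of the path at B3LYP-D3(BJ)/def2-SVP in the gas phase.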